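You have two bonds to make in `CC(C)(C)[C:7]#[N+:5][CH2-:1].FC(F)(F)[C:3]#[CH:6]>>CC(C)(C)[C:7]1=[N:5][CH2:1][CH:6]=[C:3]1C(F)(F)F`: C7-C3 and C1-C6. The step drawn here, read from left to right, is a 1,3-dipolar cycloaddition of a nitrile ylide to an alkyne. What are the two molecules? On the left stands the nitrile ylide, a chain of three atoms, C1, N5 and C7. C1 is a methylene end with a formal negative charge, N5 carries the formal positive charge, and C7, triple-bonded to N5, bears a tert-butyl group. On the right stands the alkyne, whose triple bond joins C3 and C6. What sits on those two carbons? C3 bears a trifluoromethyl group and C6 a single hydrogen. Which ends meet? The tert-butyl carbon meets the trifluoromethyl carbon, and the methylene end meets the carbon with the hydrogen. The product is an uncharged ring of five atoms, C1, N5, C7, C3 and C6, with C7-N5 and C3-C6 drawn as double bonds and C1 a ring methylene. The geometries come from B3LYP-D3(BJ)/def2-SVP; the barriers, electronic energies in the gas phase, count from the complex of the two partners. +0.4 kcal/mol: by so much this step's barrier moves from B3LYP-D3(BJ)/def2-SVP, 2.7 kcal/mol, to B3LYP-D3(BJ)/def2-TZVP, 3.1 kcal/mol. The 61 steps of its class computed alike show +0.4 kcal/mol in the median for that change, eight of ten between -0.1 kcal/mol and +0.6 kcal/mol: this step lies inside that span. At +0.4 kcal/mol the class's median move adds little, so the allowance matters most; for a next step computed alike, put the B3LYP-D3(BJ)/def2-TZVP barrier at the B3LYP-D3(BJ)/def2-SVP barrier plus the class's median, allowance 0.5 kcal/mol: eight of ten or more of the steps counted came within the allowance. If nothing is added, this step's barrier at B3LYP-D3(BJ)/def2-SVP is 0.4 kcal/mol off the one at B3LYP-D3(BJ)/def2-TZVP; the sum comes to 3.1 kcal/mol with the median, 0.0 kcal/mol away: within the allowance. This step is itself among the 61 steps counted.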